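`Br[C:8]#[N+:2][O-:6].C[CH:4]=[O:5]`

Bromine sits directly on C8 in `Br[C:8]#[N+:2][O-:6]`, and C8 is triple-bonded to N2, which carries O6. N2 bears the formal positive charge and O6 the formal negative one. In `C[CH:4]=[O:5]` a methyl group and a hydrogen sit on C4, and C4 is double-bonded to O5. The step as drawn is `Br[C:8]#[N+:2][O-:6].C[CH:4]=[O:5]>>C[C@@H:4]1[O:6][N:2]=[C:8](Br)[O:5]1`.

C8-O5 and O6-C4 are the two new bonds. O5-C4 drops to a single bond, and C8-N2 is drawn as a double bond in the product, where bromine still stands on C8. The product ring holds five atoms: C4, O6, N2, C8 and O5. The step drawn here, read from left to right, is a 1,3-dipolar cycloaddition of a nitrile oxide to a carbonyl group.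

How high is the barrier of this step? From which point is it counted, and how far does the number move with the method and the medium?

For the height, energies are given in electronic energy at ωB97M-V/def2-TZVP//B3LYP-D3(BJ)/def2-SVP in the gas phase and a barrier is counted from the separated molecules, unless something else is named. The calculation places the saddle point at a barrier of 11.0 kcal/mol at ωB97M-V/def2-TZVP//B3LYP-D3(BJ)/def2-SVP in the gas phase, in electronic energy, above the separated molecules.

Where else can the count begin? The two molecules also form a complex on the reactant side, and that minimum is a starting point of its own. From there the step has a barrier of 16.0 kcal/mol at ωB97M-V/def2-TZVP//B3LYP-D3(BJ)/def2-SVP in the gas phase, in electronic energy, above the complex of the two partners.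

How far apart do the two starting points lie at the level of the geometries? Counted from the complex of the two partners the barrier in electronic energy at B3LYP-D3(BJ)/def2-SVP in the gas phase is 6.0 kcal/mol higher than counted from the separated molecules. Keep basis-set superposition in mind: with a double-zeta basis, partners that sit close use each other's basis functions, so the complex and the saddle point both come out a few kcal/mol too low relative to the separated molecules.

What happens when the geometries stay and the energy method changes? With the saddle point and the minima on both sides kept as optimised at B3LYP-D3(BJ)/def2-SVP, the barrier in electronic energy above the separated molecules in the gas phase comes to 9.3 kcal/mol at B3LYP-D3(BJ)/def2-SVP, 10.7 kcal/mol at M06-2X/6-31G(d), 10.6 kcal/mol at PBE0-D3(BJ)/def2-TZVP, 13.0 kcal/mol at ωB97X-D/def2-SVP and 11.0 kcal/mol at ωB97M-V/def2-TZVP.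

Each method can also be read against the level that produced the geometries. For the first of them, with B3LYP-D3(BJ)/def2-SVP as the reference, M06-2X/6-31G(d)//B3LYP-D3(BJ)/def2-SVP gives a barrier, counted from the separated molecules, that is 1.4 kcal/mol higher, in electronic energy in the gas phase. Next, with B3LYP-D3(BJ)/def2-SVP as the reference, PBE0-D3(BJ)/def2-TZVP//B3LYP-D3(BJ)/def2-SVP gives a barrier, counted from the separated molecules, that is 1.3 kcal/mol higher, in electronic energy in the gas phase. Then, with B3LYP-D3(BJ)/def2-SVP as the reference, ωB97X-D/def2-SVP//B3LYP-D3(BJ)/def2-SVP gives a barrier, counted from the separated molecules, that is 3.7 kcal/mol higher, in electronic energy in the gas phase.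

What does a surrounding continuum do to the count from the separated molecules? For toluene, the two models give a pair of answers: the barrier, counted from the separated molecules, rises by 1.6 kcal/mol on the way from the gas phase into a conductor-like polarizable continuum model of toluene, at B3LYP-D3(BJ)/def2-SVP, in electronic energy, and the barrier, counted from the separated molecules, rises by 1.4 kcal/mol on the way from the gas phase into the SMD (solvation model based on density) continuum model of toluene, at B3LYP-D3(BJ)/def2-SVP, in electronic energy. For acetonitrile, the same two kinds of model give another pair: the barrier, counted from the separated molecules, rises by 3.1 kcal/mol on the way from the gas phase into a conductor-like polarizable continuum model of acetonitrile, at B3LYP-D3(BJ)/def2-SVP, in electronic energy, and the barrier, counted from the separated molecules, rises by 2.1 kcal/mol on the way from the gas phase into the SMD (solvation model based on density) continuum model of acetonitrile, at B3LYP-D3(BJ)/def2-SVP, in electronic energy.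

Where does the step lead? The path has a -40.6 kcal/mol reaction energy at ωB97M-V/def2-TZVP//B3LYP-D3(BJ)/def2-SVP in the gas phase, in electronic energy, between the minima at the two ends of the path. The same path shows a -31.2 kcal/mol reaction energy at B3LYP-D3(BJ)/def2-SVP in the gas phase, in electronic energy, between the minima at the two ends of the path.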